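The forecaster had the drawn structures, the list of bonds that change, the level of theory and the medium. It could not see how long any bond is at the transition state, how high the barrier is or how much charge passes from one molecule to the other. The step as drawn is `c1ccc([C:3]2=[CH:4]C[CH:5]=[CH:1]2)cc1.FC(F)[CH:7]=[O:6]>>FC(F)[C@H:7]1[C@H:4]2C[C@H:5]([CH:1]=[C:3]2c2ccccc2)[O:6]1`.

The step drawn here, read from left to right, is a hetero-Diels-Alder reaction of a diene with a heterodienophile.

Partner A is `[CH:5]1=[CH:1][C:3](c2ccccc2)=[CH:4]C1`, which bears C1, C3, C4 and C5, and partner B is `[O:6]=[CH:7]C(F)F`, which bears O6 and C7. In partner A a five-membered carbon ring holds C4 and C5 apart by one methylene carbon on one side and by C3 and C1 on the other, and C3 carries the phenyl group. Partner B is an aldehyde whose carbon C7 carries a difluoromethyl group. Two new bonds must form, C4-C7 and C5-O6. The ring double bond moves as well: C3-C1 rises to a double bond, while C4-C3 drops to a single bond and C1-C5 drops to a single bond. On the aldehyde, C7-O6 drops to a single bond.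

From these structures the forecaster reasoned that the difluoromethyl group would pull electron density out of the carbonyl and make C7 strongly electrophilic. The forecaster reasoned that the phenyl group on C3 should enrich the neighbouring end C4. It expected the phenyl group to stabilise positive character at C3 once C4 commits. The forecaster concluded that C4-C7 would be the more advanced new bond at the transition state. C5-O6 was expected to trail well behind it, with the oxygen still largely a carbonyl oxygen approaching from a distance. The forecaster argued that the ring was a locked diene and that the aldehyde was well activated. It expected a barrier lower than for simple alkenes and above those of strongly polarised alkenes. The forecaster argued that C4-C7 would be partly formed while C5-O6 would barely have started, and that the ring would be only modestly distorted. It concluded that the transition state would be central.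

On geometry, the optimised structure has C4-C7 measuring 1.89 Å at the transition state. The forecast of 2.08 Å for C4-C7 was 0.19 Å too long. At the other end of the diene, the structure has C5-O6 measuring 2.28 Å. The forecast of 2.45 Å for C5-O6 was 0.17 Å too long. Next to these stand C4-C7 measuring 1.56 Å at the product end of the path and C5-O6 measuring 1.47 Å.

How far have the bonds come? Charges are IAO charges and bond orders are Wiberg bond orders in the IAO basis, at B3LYP-D3(BJ)/def2-SVP. The structure has C4-C7 with a bond order of 0.55 at the transition state and C5-O6 with a bond order of 0.24. Around the ring, the picture is C3-C1 with a bond order of 1.36, C4-C3 with a bond order of 1.25 and C1-C5 with a bond order of 1.51. The carbonyl of partner B has C7-O6 with a bond order of 1.41. C4-C7 has made 56% of its change in bond order, and C5-O6 has made 26% of its change in bond order. The two forming bonds have made 41% of their change in bond order on average. The blind forecast that the transition state would be central holds: this is a central transition state. The path has a single stage.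

Between the two molecules, partner A has given up 0.34 e of charge at the transition state, and partner B has taken up 0.34 e of charge at the transition state. Partner A has the HOMO of partner A at -5.8 eV at B3LYP-D3(BJ)/def2-SVP and the LUMO of partner A at -1.1 eV at B3LYP-D3(BJ)/def2-SVP. Partner B has the HOMO of partner B at -7.8 eV at B3LYP-D3(BJ)/def2-SVP and the LUMO of partner B at -1.9 eV at B3LYP-D3(BJ)/def2-SVP. For the frontier orbitals, the gap from the HOMO of partner B to the LUMO of partner A at B3LYP-D3(BJ)/def2-SVP, 6.7 eV, is larger than the gap from the HOMO of partner A to the LUMO of partner B at B3LYP-D3(BJ)/def2-SVP, 3.9 eV.

Now the energy of the step. Unless something else is named, an energy here is an electronic energy at ωB97M-V/def2-TZVP on geometries from B3LYP-D3(BJ)/def2-SVP in the gas phase and a barrier is counted from the separated molecules. Over the whole step the calculation gives a reaction energy that comes to -20.4 kcal/mol between the separate, relaxed molecules of the two sides, in electronic energy at ωB97M-V/def2-TZVP//B3LYP-D3(BJ)/def2-SVP in the gas phase. The climb has its own account of costs. The electronic distortion energy of partner A at B3LYP-D3(BJ)/def2-SVP in the gas phase, 18.6 kcal/mol, and that of partner B, 18.9 kcal/mol, are about the same. The 18.6 kcal/mol of electronic energy to distort partner A, the 18.9 kcal/mol of electronic energy to distort partner B and the electronic interaction energy of -32.5 kcal/mol between them add up to the barrier of 5.0 kcal/mol in electronic energy above the separated molecules at B3LYP-D3(BJ)/def2-SVP in the gas phase. The step faces an 11.0 kcal/mol barrier above the separated molecules, in electronic energy at ωB97M-V/def2-TZVP//B3LYP-D3(BJ)/def2-SVP in the gas phase. The blind forecast of 17.0 kcal/mol for the barrier in electronic energy above the separated molecules at ωB97M-V/def2-TZVP//B3LYP-D3(BJ)/def2-SVP in the gas phase was 6.0 kcal/mol too high.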